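In the step `C[B:2](C)[O:5][C:3](c1ccoc1)=[CH2:8].[CH2:7]=[O:1]>>C[B:2](C)[O:1][CH2:7][CH2:8][C:3](c1ccoc1)=[O:5]`, which bonds are new on the product side, which are gone, and how far is its reaction energy corrected between the two kinds of energy used for it?

The ring of atoms in which the bonds change runs through O1, B2, O5, C3, C8 and C7. The step drawn here, read from left to right, is an aldol addition of a boron enolate to an aldehyde over a ring of six in which boron passes from the enolate's oxygen to the aldehyde's.

The reactant side holds two molecules. One is the boron enolate `[CH2:8]=[C:3]([O:5][B:2](C)C)c1ccoc1`, in which O5 links B2 to C3, and C3 is double-bonded to the methylene end C8. The other is the aldehyde `[CH2:7]=[O:1]`, formaldehyde, with C7 double-bonded to O1. The product side holds one open-chain molecule, `CB(C)OCCC(=O)c1ccoc1`, a ketone in which a two-carbon chain leads from the carbonyl carbon to an oxygen bearing boron.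

Two bonds are new on the product side. C8-C7 forms and joins the methylene end of the enolate to the carbon of the aldehyde, and B2-O1 forms and places boron on the aldehyde's oxygen. One bond is gone: O5-B2 breaks. C3-O5 rises to a double bond, while C8-C3 and O1-C7 each drop to a single bond.

At the reacting atoms, C3 bears a furan ring, joined through a ring carbon that has no bond to the ring oxygen. B2 bears two methyl groups, and C7 and C8 bear two hydrogens each.

A reaction energy here is the product side's energy less the reactant side's, taken between the separate, relaxed molecules of the two sides; throughout this class two molecules become one; everything here is at B3LYP-D3(BJ)/def2-SVP in the gas phase, the geometries and harmonic frequencies too; for the free energies every species is an ideal gas at 1 atm and 298.15 K; the entropy term is minus the temperature times the change of entropy, product side less reactant side, a plus sign for entropy lost. For this step the calculation gives a reaction energy of -37.7 kcal/mol in electronic energy and of -20.3 kcal/mol in free energy: its correction is +17.4 kcal/mol. Two molecules end as one, so free motion has turned into vibration: the entropy term alone comes to +13.4 kcal/mol; what is left of the correction, +4.0 kcal/mol, is zero-point energy and thermal enthalpy. Over all 30,148 computed steps in which two molecules become one, whatever their class, none larger than 28 non-hydrogen atoms, the middle one of the corrections is +18.1 kcal/mol; four in five stay between +16.0 kcal/mol and +19.8 kcal/mol; a step of an unknown class can go by the rule by the count of molecules: add 18.1 kcal/mol to its electronic reaction energy, with a margin of 2.1 kcal/mol. The margin is too narrow for some kinds of joining, though, whose correction is only about 15 kcal/mol. For the 70 steps counted in this class alone the correction has a median of +16.3 kcal/mol and spans +15.0 kcal/mol to +16.9 kcal/mol in four cases of five; the step told here stands over that range. For a further step of the class: add 16.3 kcal/mol to its electronic reaction energy to obtain the one in free energy; margin 1.3 kcal/mol (that range's widest reach from the median: at least four in five of the counted corrections are inside that margin); both margins are on the correction between the two kinds of energy, neither on the level's own error. On this step the rule by the count of molecules gives -19.6 kcal/mol against -20.3 kcal/mol computed: 0.7 kcal/mol apart, inside the count's margin of 2.1 kcal/mol. By the class's median, -37.7 kcal/mol plus 16.3 kcal/mol, the estimate for this step is -21.4 kcal/mol: a gap of 1.1 kcal/mol to the computed -20.3 kcal/mol, inside the class's margin of 1.3 kcal/mol; on this step the rule by the count of molecules is the closer of the two; since the class's margin is the longer side of the class's range, a step beyond the end nearer the median can still lie inside that margin.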